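In the reaction `CO[C:2]1=[C:8](C2CCC2)[CH2:9][S:1](=O)(=O)[CH2:6]1>>CO[C:2]([C:8](C1CCC1)=[CH2:9])=[CH2:6].O=[S:1]=O`, the methoxy group sits on C2 and the cyclobutyl group on C8, and these two carbons share the one double bond of the ring. Next to them stand two methylene carbons: C6 is joined to C2 and C9 to C8. Both methylene carbons are bonded to S1, which also bears two oxygens, each drawn with a double bond. The ring of the reactant has five atoms, four of them carbon and one sulfur, and the cyclobutyl group is a separate ring of four carbons. Two bonds break, C9-S1 and C6-S1, and S1 departs with its two oxygens as sulfur dioxide. No new bond joins atoms that were apart in the reactant. Along the chain of C9, C8, C2 and C6, the change lies in the bond orders as drawn: C9-C8 rises to a double bond, C2-C6 rises to a double bond, and C8-C2 drops to a single bond. C6 and C9 now stand as the two methylene ends of a diene. 34 reactions that we have computed ourselves make up a card (a summary in numbers, counted over reactions of one class) of this reaction's class: each is, as drawn, a cheletropic loss of sulfur dioxide from a 3-sulfolene to a diene; they all start from a 3,4-disubstituted 3-sulfolene with a chloro, methoxy, methoxycarbonyl or trifluoromethyl group on a double-bond carbon of the ring; their size: 9 to 13 non-hydrogen atoms in all. The card's reactions differ from one another in the group on the other double-bond carbon. All energies here are electronic, at ωB97M-V/def2-TZVP//B3LYP-D3(BJ)/def2-SVP in the gas phase, and a barrier is measured from the minimum at the reactant end of the path. From 30.8 kcal/mol to 35.3 kcal/mol run the middle eight tenths of the card's barriers; the median of all is 33.9 kcal/mol. For a member left out, the estimate by the others' median lies 1.7 kcal/mol from its calculated barrier on the mean; it comes within two kcal/mol for 68% of the members. This reaction's own estimate, made without it, is 34.0 kcal/mol. Calculated, this reaction's barrier is 30.8 kcal/mol. Held against the range that eight in ten of the card's barriers fill, this barrier lies at its lower edge, within 0.1 kcal/mol of that end. The estimate missed by 3.2 kcal/mol, too high; that is larger than the card's mean error of 1.7 kcal/mol. Of the two breaking bonds the card counts, in each reaction, the shorter and the longer; at the saddle point, eight of ten of the card's reactions show the shorter breaking bond (C6-S1 here) at 2.07 Å to 2.23 Å; estimate 2.20 Å, calculation 2.08 Å; eight of ten of the card's reactions show the longer breaking bond (C9-S1 here) at 2.36 Å to 2.42 Å; estimate 2.40 Å, calculation 2.35 Å.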